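I start from the drawing: `O=c1o[cH:2][cH:4][cH:7][cH:1]1.CO/[CH:9]=[CH:8]\C>>CO[C@@H:9]1[C@H:2]2OC(=O)[C@H:1]([CH:7]=[CH:4]2)[C@@H:8]1C`. The ring holds six atoms, five carbons and one oxygen. The carbonyl oxygen sits outside the ring. C2 is bonded to the ring oxygen and to C4. C1 is bonded to the carbonyl carbon and to C7. C4 and C7 are joined to each other, and each bears one hydrogen. So the two ring ends that must react carry different neighbours: C2 has the ring oxygen, C1 has the carbonyl carbon. Now the alkene. C9 carries the methoxy group and C8 carries the methyl group.

Which bonds change? C1-C8 forms, and C2-C9 forms. So the methyl end meets the carbon beside the carbonyl, and the methoxy end meets the carbon beside the ring oxygen. C7-C4 rises to a double bond. C1-C7 drops to a single bond, C4-C2 drops to a single bond, and C8-C9 drops to a single bond. In the product the ring oxygen and the carbonyl carbon form a bridge between C2 and C1.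

The step drawn here, read from left to right, is a Diels-Alder reaction of a 2-pyrone with an alkene.

I have three questions now. How high is the barrier? From where do I count it? What do other methods make of the same structures?

I fix the convention. The setting, unless another is named: electronic energy, ωB97M-V/def2-TZVP//B3LYP-D3(BJ)/def2-SVP, the gas phase, with a barrier measured from the separated molecules.

I take the height. In the calculation the step has a 21.3 kcal/mol barrier at ωB97M-V/def2-TZVP//B3LYP-D3(BJ)/def2-SVP in the gas phase, in electronic energy, above the separated molecules.

Now the starting point. The two partners also form a complex, and that minimum is a starting point of its own. The same saddle point carries a 27.0 kcal/mol barrier at ωB97M-V/def2-TZVP//B3LYP-D3(BJ)/def2-SVP in the gas phase, in electronic energy, above the complex of the two partners.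

How far apart do the two zeros lie? I look at that gap by itself. Counted from the complex of the two partners the barrier in electronic energy at B3LYP-D3(BJ)/def2-SVP in the gas phase is 7.6 kcal/mol higher than counted from the separated molecules. One caution: in a basis of this size each partner borrows the other's basis functions once the two are close, which lowers the complex and the transition state by a few kcal/mol against the separated molecules (basis-set superposition).

I move on to the third question. I want the methods side by side. With the saddle point and the minima on both sides kept as optimised at B3LYP-D3(BJ)/def2-SVP, the barrier in electronic energy above the separated molecules in the gas phase comes to 16.7 kcal/mol at B3LYP-D3(BJ)/def2-SVP, 21.1 kcal/mol at B3LYP-D3(BJ)/def2-TZVP, 20.9 kcal/mol at M06-2X/def2-TZVP, 14.1 kcal/mol at PBE0-D3(BJ)/def2-SVP and 21.3 kcal/mol at ωB97M-V/def2-TZVP.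

Next I take the shifts one at a time. With B3LYP-D3(BJ)/def2-SVP as the reference, B3LYP-D3(BJ)/def2-TZVP//B3LYP-D3(BJ)/def2-SVP gives a barrier, counted from the separated molecules, that is 4.4 kcal/mol higher, in electronic energy in the gas phase. I go to the next method. With B3LYP-D3(BJ)/def2-SVP as the reference, M06-2X/def2-TZVP//B3LYP-D3(BJ)/def2-SVP gives a barrier, counted from the separated molecules, that is 4.2 kcal/mol higher, in electronic energy in the gas phase. One method remains. With B3LYP-D3(BJ)/def2-SVP as the reference, PBE0-D3(BJ)/def2-SVP//B3LYP-D3(BJ)/def2-SVP gives a barrier, counted from the separated molecules, that is 2.6 kcal/mol lower, in electronic energy in the gas phase.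

Where does the step lead? The step shows a reaction energy of -15.0 kcal/mol at B3LYP-D3(BJ)/def2-SVP in the gas phase, in electronic energy, between the minima at the two ends of the path. The path has a reaction energy of -21.9 kcal/mol at ωB97M-V/def2-TZVP//B3LYP-D3(BJ)/def2-SVP in the gas phase, in electronic energy, between the minima at the two ends of the path.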